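What did the forecaster have in front of it? I list it for myself. It had the two structures, the bonds that change, the level and the medium. It had no number from the calculation. I start from the same place.

The reactant is `C[c:5]1[nH][n:2][c:6](O)[c:8]1N`. It is a ring of five atoms with two neighbouring nitrogens. C5 carries the methyl group. C6 carries the hydroxyl group. C8 carries the amino group. The product is `C[C@:5]12N[N:2]1[C:6](O)=[C:8]2N`. One bond is new: C5-N2 forms. These two atoms stand across the ring from each other, each joined to the nitrogen that bears the hydrogen. So the new bond closes a ring of three atoms in the product. The other side of it is a ring of four atoms through C6 and C8. C5 ends up with four single bonds.

Now the forecaster's line of thought. The forecaster reasoned that the delocalised ring would be destroyed. It reasoned that two small rings would have to be made at once. In the forecaster's view the hydroxyl and amino groups would support the flat reactant more than the bicyclic product. The forecaster thought that nothing in the structure would pay any of this back. From there it expected a very costly step with a very high barrier. It also expected a transition state that would look like the product. The forecaster inferred that C5-N2 should already be quite short at the saddle point.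

I go to the calculation, geometry first. How close have the two atoms come? The optimised saddle point has a C5-N2 distance of 1.87 Å at the transition state, and the finished bond shows a C5-N2 distance of 1.46 Å at the product end of the path. On that length, the blind forecast of 1.85 Å for C5-N2 at the transition state came out 0.02 Å too short, which counts as a hit.

Next question: how much of a bond is that? A convention is needed here: bond orders are Wiberg bond orders in the IAO basis and charges are IAO charges, at B3LYP-D3(BJ)/def2-SVP. The new contact carries a C5-N2 bond order of 0.46 at the transition state. Around it I find a C8-C5 bond order of 0.99, a C6-C8 bond order of 1.48 and a C6-N2 bond order of 1.12. Counted as progress, C5-N2 has made 40% of its change in bond order. I also note that the path runs in one stage. Where the saddle point lies along the path: the blind forecast that the transition state would be late does not hold: the saddle point is central.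

The charges come next, atom by atom. C5 goes from a charge of 0.07 e on C5 at the reactant end of the path to a charge of 0.32 e on C5 at the transition state. For N2 the computed values are a charge of -0.32 e on N2 at the reactant end of the path and a charge of -0.44 e on N2 at the transition state.

Now the energies. I fix the convention once: unless something else is named, an energy here is an electronic energy at M06-2X/def2-TZVP on geometries from B3LYP-D3(BJ)/def2-SVP in the gas phase, and a barrier is counted from the minimum at the reactant end of the path. What does the product cost? The two ends of the path are separated by a reaction energy of 75.4 kcal/mol in electronic energy between the minima at the two ends of the path at M06-2X/def2-TZVP//B3LYP-D3(BJ)/def2-SVP in the gas phase. How high is the climb? The calculation finds a barrier in electronic energy above the minimum at the reactant end of the path at M06-2X/def2-TZVP//B3LYP-D3(BJ)/def2-SVP in the gas phase that comes to 99.1 kcal/mol. The blind forecast of 72.0 kcal/mol for the barrier in electronic energy above the minimum at the reactant end of the path at M06-2X/def2-TZVP//B3LYP-D3(BJ)/def2-SVP in the gas phase came out 27.1 kcal/mol too low.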